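The reactant `C[C@:4]1(c2c(F)c(F)c(F)c(F)c2F)[CH2:9][C:2](=O)[O:3]1` is a ring of four atoms: C4, C9, C2 and O3. C4 is a quaternary carbon. It carries a methyl group and a pentafluorophenyl group, and its two ring neighbours are O3 and C9. C9 is a methylene carbon, with two hydrogens and its two ring bonds. C2 is the carbonyl carbon of an ester group: it holds the carbonyl oxygen outside the ring and is bonded to C9 and to O3. The ring is thus a cyclic ester, and the ester oxygen O3 is the atom that ties C2 to the substituted carbon C4.

What does this ring give? The reaction as drawn is `C[C@:4]1(c2c(F)c(F)c(F)c(F)c2F)[CH2:9][C:2](=O)[O:3]1>>C[C:4](c1c(F)c(F)c(F)c(F)c1F)=[O:3].O=[C:2]=[CH2:9]`. One product is the ketone `C[C:4](=[O:3])c1c(F)c(F)c(F)c(F)c1F`, in which C4 keeps its methyl and pentafluorophenyl groups and O3 is the carbonyl oxygen. The other is ketene, `[CH2:9]=[C:2]=O`, in which C9 keeps its two hydrogens and C2 keeps its oxygen.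

Which bonds have to change? Two ring bonds break, C9-C4 and O3-C2, and they are opposite sides of the ring. The other two sides survive as the double bonds of the products: C9-C2 rises to a double bond, and C4-O3 rises to a double bond. Each product therefore takes one side of the ring, and no bond forms between atoms that were apart in the reactant. Both breaks belong to the same step, with one saddle point between the reactant and the two products.

How high is that saddle point?

Each number in a solvent rests on single points at the gas-phase geometries, in electronic energy at B3LYP-D3(BJ)/def2-SVP, and is set against the gas phase; the barrier is counted from the minimum at the reactant end of the path; up to 0.5 kcal/mol counts as about the same.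

In the calculation, splitting the ring has a barrier of 49.4 kcal/mol in the gas phase.

The conductor-like model raises the barrier by 0.9 kcal/mol in acetonitrile and raises it by 0.6 kcal/mol in toluene.

SMD raises the barrier by 1.3 kcal/mol in acetonitrile and raises it by 0.9 kcal/mol in toluene.

For each solvent the two continuum models, the conductor-like one and SMD, give barriers within 0.5 kcal/mol of each other.

The pentafluorophenyl group stays on C4 from the ring through to the ketone.

The charges are IAO charges.

The labelled atoms are C4, C9, C2 and O3, the atoms of the ring as drawn; at them C9-C4 and O3-C2 break, while C9-C2 and C4-O3 each rise to a double bond.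

The labelled atoms bear 0.18 e more charge, whatever its sign, at the transition state than at the reactant end of the path.

Take 100 steps computed alike whose labelled atoms bear over 0.10 e more charge, signs aside, at the transition state: acetonitrile in the conductor-like model lowers the barrier in 64 of them, leaves it about the same in 20 and raises it in 16; this step is among the 16 with the higher barrier; in SMD acetonitrile raises this step's barrier.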